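`C[C:1](C)=[C:5]=O.C[C:6]#[C:2]C#N`

Two methyl groups sit on C1 of the ketene `C[C:1](C)=[C:5]=O`, and C5, the central carbon of that molecule, carries the oxygen atom. In the alkyne `C[C:6]#[C:2]C#N`, a methyl group sits on C6 and a cyano group on C2, the two ends of the triple bond. The product as drawn is `C[C:1]1(C)[C:5](=O)[C:2](C#N)=[C:6]1C`. As drawn, from left to right, this step is a [2+2] cycloaddition of a ketene with an alkyne to a cyclobutenone.

The drawing pairs the ends of the two molecules in one particular way. C1-C6 forms, joining the carbon with the two methyl groups to the alkyne carbon with the single methyl group. C5-C2 forms, joining the carbon that carries the oxygen to the alkyne carbon with the cyano group. No bond breaks in the drawing. C1-C5, a double bond in the ketene, drops to a single bond. C2-C6, a triple bond in the alkyne, is a double bond in the product. The product has a ring of four carbon atoms. In that molecule the cyano group stands on a carbon bonded to the carbonyl carbon C5, and C1 has four single bonds where the ketene gave it a double bond. The methyl group on C6 now stands next to the two methyl groups of C1, across the new bond C1-C6.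

The geometries, the harmonic frequencies and the energies all come from one level, B3LYP-D3(BJ)/def2-SVP in the gas phase; throughout this class two molecules become one; for both reaction energies the reactant side's energy is taken off the product side's: a difference between the separate, relaxed molecules of the two sides; 298.15 K, every species an ideal gas at 1 atm. In electronic energy the reaction energy is -44.3 kcal/mol, in free energy -28.9 kcal/mol: this step's correction comes to +15.4 kcal/mol. The entropy term alone comes to +13.0 kcal/mol: the product is one molecule where two moved and turned freely, and that motion is now vibration; zero-point energy and thermal enthalpy make up the other +2.4 kcal/mol of the correction. Class aside, over 22,021 computed steps in which two molecules become one, none larger than 28 non-hydrogen atoms, +18.1 kcal/mol is the median correction, and from +16.1 kcal/mol to +19.7 kcal/mol lie four in five; for a similar step of a class not counted here: add 18.1 kcal/mol to its electronic reaction energy; margin 2.0 kcal/mol. The margin is too narrow for some kinds of joining, though, whose correction is only about 15 kcal/mol. Within the class, over 76 counted steps, the correction has its median at +15.9 kcal/mol; +15.0 kcal/mol to +17.3 kcal/mol holds four of five; this step's own correction lies inside that range. With the class known, add 15.9 kcal/mol to a further step's electronic reaction energy to get the one in free energy, with a margin of 1.4 kcal/mol, that range's farthest reach from its median; a margin here is on the correction alone, not on the reaction energy's own accuracy. On this step, by the count of molecules alone, -44.3 kcal/mol plus 18.1 kcal/mol gives -26.2 kcal/mol, 2.7 kcal/mol from the computed -28.9 kcal/mol: outside the count's margin of 2.0 kcal/mol. By the class's rule the estimate is -44.3 kcal/mol plus 15.9 kcal/mol, or -28.4 kcal/mol: a gap of 0.5 kcal/mol to the computed -28.9 kcal/mol, inside that rule's margin of 1.4 kcal/mol; the nearer estimate is the class's.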